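Which bonds have to be made and broken in `C=C[C:1]([CH:6]=[CH2:5])=[O:2].C1C[CH:3]=[CH:7]1>>C=C[C:1]1=[CH:6][CH2:5][C@H:7]2CC[C@H:3]2[O:2]1`, and what sits at each reacting atom?

As drawn, from left to right, this step is a hetero-Diels-Alder reaction of a heterodiene with an alkene.

Take the bonds straight away. Two bonds form, C5-C7 and O2-C3, and each of them joins one molecule to the other. No bond breaks in this step; the other four change their order. C1-O2 drops to a single bond, C5-C6 drops to a single bond, and C7-C3 drops to a single bond, while C6-C1 rises to a double bond.

Now the atoms that carry these changes. One molecule, `C=C[C:1](=[O:2])[CH:6]=[CH2:5]`, is a ketone with two vinyl groups on its carbonyl carbon C1. Only one of those vinyl groups reacts. The heterodiene is the chain of four atoms O2, C1, C6 and C5: O2 is the carbonyl oxygen, C6 bears one hydrogen, and C5 is a methylene end with two hydrogens. The other vinyl group stands on C1 and has no bond on the list of changes.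

The other molecule, `[CH:3]1=[CH:7]CC1`, is cyclobutene, a ring of four carbons. Its double bond is C7-C3, each of these two carbons bears one hydrogen and one ring methylene group, and no substituent stands on either.

The product holds a new six-membered ring of O2, C1, C6, C5, C7 and C3, fused to the four-membered ring along C7-C3. C1 keeps its vinyl group and now bears the ring oxygen, and C3 and C7 are both stereocentres.

On geometries from B3LYP-D3(BJ)/def2-SVP throughout: electronic energies in the gas phase, with barriers from the separated molecules.

+0.7 kcal/mol: by so much this step's barrier moves from M06-2X/def2-TZVP, 17.5 kcal/mol, to ωB97M-V/def2-TZVP, 18.2 kcal/mol.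

Over 153 steps of the class, computed alike, that change has a median of +0.4 kcal/mol; its middle eight tenths run from 0.0 kcal/mol to +0.8 kcal/mol: this step lies inside that span.

A small median move, +0.4 kcal/mol: what counts on a next step of this class computed alike is the allowance, 0.4 kcal/mol around the barrier at M06-2X/def2-TZVP with the median added: it held in eight of ten or more of these steps.

This step's own sum, 17.9 kcal/mol, misses its barrier at ωB97M-V/def2-TZVP by 0.3 kcal/mol: within the allowance; without the median added the miss is 0.7 kcal/mol; this step is one of the 153 steps counted.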